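How does this ring lose dinitrogen, and how high is the barrier for that step?

Good question. Let us begin at the drawing, `CCC(=O)C[c:8]1[n:1][n:4][n:9](C)[n:5]1>>CCC(=O)C[C:8]#[N+:5][N-:9]C.[N:1]#[N:4]`, and read the groups around the reacting atoms. The ring has five atoms, one carbon and four nitrogens. C8 is the ring carbon, and it carries the side chain: a methylene group, then a ketone carbonyl, then an ethyl group. N9 is the ring nitrogen that carries the methyl group. N1, N4 and N5 bear no substituent. Walk round the ring from C8 and you meet N1, N4, N9, N5 and then C8 again. So C8 has N1 and N5 as neighbours, and N9 has N4 and N5 as neighbours.

Now look at the right-hand side. N1 and N4 stand apart as `[N:1]#[N:4]`, a small molecule with a triple bond between its two nitrogens. To free this pair from the ring, two ring bonds must go: C8-N1 breaks and N9-N4 breaks. Those are the two bonds that tie the pair to the rest of the ring. What remains is an open chain, `CCC(=O)C[C:8]#[N+:5][N-:9]C`. Read along it: the side chain ends at C8, C8 is joined to N5 by a triple bond, N5 is joined to N9, and N9 carries the methyl group. N5 bears a formal positive charge and N9 a formal negative charge, so this end of the chain is a nitrile imine. The ketone carbonyl, the ethyl group and the methylene group are drawn alike on both sides, and the methyl group stays on N9. All five ring atoms take part in the change, and the side chain comes through it as drawn.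

The drawing tells us what has to change, and the calculation tells us how high the saddle point between the two ends stands.

No structure was relaxed in a solvent: each number there rests on single points at the gas-phase geometries and is set against the gas phase; energies are electronic, at B3LYP-D3(BJ)/def2-SVP, the barrier counted from the minimum at the reactant end of the path; 0.5 kcal/mol or less counts as about the same.

The calculation finds a barrier of 44.2 kcal/mol in the gas phase.

The conductor-like model raises the barrier by 3.4 kcal/mol in acetonitrile and raises it by 1.9 kcal/mol in toluene.

SMD raises the barrier by 3.8 kcal/mol in acetonitrile and raises it by 2.0 kcal/mol in toluene.

The conductor-like model and SMD lie within 0.5 kcal/mol of each other in the barrier, for each solvent.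

By charge is meant the IAO charge.

The labelled atoms are the ring carbon C8 and the ring nitrogens N1, N4, N5 and N9 as drawn; at them C8-N1 and N9-N4 break, and C8-N5 and N4-N1 stand as triple bonds in the products.

At the transition state the labelled atoms bear 0.50 e less charge, signs aside, than at the reactant end of the path.

In every 100 steps computed alike whose labelled atoms bear over 0.10 e less charge, signs aside, at the transition state, acetonitrile in the conductor-like model lowers the barrier in 31, raises it in 33 and leaves it about the same in 36: this step belongs to the 33 with the higher barrier; in SMD acetonitrile raises this step's barrier.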